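`CCC[C:5]#[N+:4][S-:6].CO[CH:9]=[CH2:1]>>CCC[C:5]1=[N:4][S:6][C@@H:9](OC)[CH2:1]1`

`CCC[C:5]#[N+:4][S-:6].CS[CH:9]=[CH2:1]>>CCC[C:5]1=[N:4][S:6][C@H:9](SC)[CH2:1]1`

Taken from left to right as drawn, the one reaction is a 1,3-dipolar cycloaddition of a nitrile sulfide to an alkene and so is the other.

The one change between the two structures is the group on C9: the methoxy member bears a methoxy group there, the methylthio member a methylthio group. On the left-hand side of each reaction stand two molecules. One is the nitrile sulfide, the same in both members: a propyl chain on C5, a triple bond C5-N4, and S6 on N4, with a formal positive charge on N4 and a formal negative charge on S6. The other is an alkene with a methylene end, C1, double-bonded to C9. On the right-hand side stands one molecule, a five-membered ring of C5, N4, S6, C9 and C1, with both formal charges gone. Two bonds are new in it: C5-C1 forms, and S6-C9 forms. No bond of the left-hand side is gone entirely. C1-C9 drops to a single bond, and C5-N4 stands as a double bond in the ring. The changed group sits directly on C9, an atom whose bonds change, on both sides: on the alkene carbon at the left, and on the ring carbon bonded to S6 and C1 at the right, attached through its oxygen in the methoxy member and through its sulfur in the methylthio member.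

The same structures, optimised at B3LYP-D3(BJ)/def2-SVP, are used for both kinds of energy, and the harmonic frequencies come from that level; a difference of 1.0 kcal/mol or less is too close to call; above that, the lower reaction energy is the more negative or less positive one; a reaction energy is, for both members, the difference between the separate, relaxed molecules of the two sides, left-hand side subtracted from right-hand side; neither the level nor the medium changes: each number is a reaction energy at B3LYP-D3(BJ)/def2-SVP in the gas phase; in the free energies the temperature is 298.15 K and each molecule is an ideal gas at 1 atm; both reactions join two molecules into one; the entropy lost with the free motion of two molecules enters only the free energy, with a plus sign.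

The methoxy member has a reaction energy of -43.0 kcal/mol in electronic energy, the methylthio member one of -45.5 kcal/mol; the methylthio member's reaction energy is the lower of the two, by 2.5 kcal/mol.

For the reaction energy in free energy the calculation returns -25.8 kcal/mol for the methoxy member and -27.2 kcal/mol for the methylthio member, so that the methylthio member lies 1.4 kcal/mol lower.

On paper, the methylthio member's reaction forwards and the methoxy member's backwards add up to an exchange, whose energy is the methylthio member's reaction energy less the methoxy member's.

The methoxy member's reaction energy shifts by +17.2 kcal/mol between electronic energy and free energy; the methylthio member's shifts by +18.3 kcal/mol: the difference goes from -2.5 kcal/mol to -1.4 kcal/mol, a change of 1.1 kcal/mol.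

In this class, where 1,131 pairs of 621 reactions are counted, the median shift of a reaction energy is 17.4 kcal/mol in size, the median change of a difference 0.7 kcal/mol; eight in ten differences change by 1.4 kcal/mol or less; for the 879 pairs that can be ranked in electronic energy, the ranking in free energy is the same in 802, reversed in none and too close to call in 77; this pair is part of that count.

Looking ahead to the next pair of this class, carry the difference in electronic energy over unchanged; eight times out of ten the difference in free energy lies within 1.4 kcal/mol of that; of the 879 ranked pairs the ranking survives in 802; the 0.7 kcal/mol of a difference compares with 17.4 kcal/mol for a reaction energy on its own: at least double; whether the harmonic treatment is right in itself, these counts do not say.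

This pair's own difference changes by 1.1 kcal/mol between the two settings, within the rule's 1.4 kcal/mol; the ranking is the same both times: the methylthio member lies lower in electronic energy and in free energy.

How often such an estimate holds was counted on some computed cases of the class; for further cases it may hold less often.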